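At the reactant end of the path stand the sulfine `CC(C)/[CH:5]=[S+:1]/[O-:3]` and the alkene `CS/[CH:2]=[CH:6]/C`, and the drawing leads from these two to `CS[C@@H:2]1[C@H:5](C(C)C)[S:1][O:3][C@H:6]1C`. As drawn, from left to right, this step is a 1,3-dipolar cycloaddition of a sulfine (a thiocarbonyl oxide) to an alkene. This sulfine has two forms, and this step starts from the one with the larger group on carbon across from the oxygen; its barrier and reaction energy count from that form alone.

In the sulfine, C5 carries one hydrogen and the isopropyl group and is joined by a double bond to S1. S1 bears the formal positive charge, and O3, attached to S1, bears the formal negative charge. In the alkene, a double bond joins C2 and C6; C2 carries the methylthio group and C6 the methyl group. Two bonds form, C5-C2 and O3-C6. In the same step, C5-S1 drops to a single bond, and C2-C6 drops to a single bond. The ring of the drawn product has five members and runs C2, C5, S1, O3, C6. Its carbon with the isopropyl group is thus bonded to its carbon with the methylthio group, and its carbon with the methyl group is bonded to oxygen. The drawn product carries no formal charges. The path treated here is the exo one, with the methyl group as the reference group, and at the transition state the reacting atoms form a ring of five atoms.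

In what follows, energies are given in electronic energy at B3LYP-D3(BJ)/def2-SVP in the gas phase and a barrier is counted from the complex of the two partners, unless something else is named. The bond orders are of Wiberg's kind, in the IAO basis. The path has a single stage.

Where does the transition state lie? The transition state lies at 48% of the stretch of the path in which the bonds change. The atoms to watch there are C5, C2, O3 and C6, and once 48% of the stretch of the path in which the bonds change lies behind, the electronic energy at B3LYP-D3(BJ)/def2-SVP in the gas phase has come to 19.1 kcal/mol above the complex of the two partners; C5-C2 measures 2.18 Å (bond order 0.41), O3-C6 measures 2.12 Å (0.34).

How high is the barrier? The calculation gives a barrier that comes to 19.1 kcal/mol in electronic energy above the complex of the two partners at B3LYP-D3(BJ)/def2-SVP in the gas phase. Beside it stands a barrier that comes to 25.8 kcal/mol in electronic energy above the complex of the two partners at ωB97M-V/def2-TZVP//B3LYP-D3(BJ)/def2-SVP in the gas phase.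

How far have the two forming bonds come at the transition state? Early or late is judged here by the bond orders: on average the two forming bonds have come 39% of their way at the transition state (early under 40%, late over 60%), which makes it early; the place on the way, in per cent of the stretch, is a second measure.

Then the bonds to look at are C5-C2 and O3-C6, and once 99% of the stretch of the path in which the bonds change lies behind, the electronic energy at B3LYP-D3(BJ)/def2-SVP in the gas phase has come to 18.1 kcal/mol below the complex of the two partners; C5-C2 measures 1.64 Å (bond order 0.95), O3-C6 measures 1.57 Å (0.87). In the calculation, at 99% of that stretch the path is not yet at its end: the energy there lies 10.3 kcal/mol above the minimum at the product end of the path. The step has a reaction energy of -28.4 kcal/mol in electronic energy between the minima at the two ends of the path at B3LYP-D3(BJ)/def2-SVP in the gas phase. The def2-SVP basis is too small for the bonds of oxidised sulfur. On the same geometries the more reliable ωB97M-V/def2-TZVP gives this step a reaction energy of -24.7 kcal/mol.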